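In `O[CH:1]=[O:4].C=[C:3]=[C:9](C)C>>C=[C:3]1[O:4][CH:1](O)[C:9]1(C)C`, C1 is the carbon of the acid: it carries a hydroxyl group, a hydrogen and the double bond to O4. On the other partner, C9 carries two methyl groups and is double-bonded to C3, the middle carbon of a chain of three, whose other double bond runs to a methylene end. Reading across to the product, two bonds form: C9-C1 forms and C3-O4 forms. C9-C3 drops to a single bond, and C1-O4 drops to a single bond. The methylene end stays on C3 as a double bond outside the new four-membered ring of C1, O4, C3 and C9, the hydroxyl group stays on C1, and both methyl groups stay on C9. At the saddle point the reacting atoms form a ring of four atoms.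

How high is the barrier to this step, and how much does that number change from one level to another? What does the dispersion term do to it? The saddle point and the minima on both sides were optimised at B3LYP-D3(BJ)/def2-SVP, and every other level is a single point on those structures. For what comes next, energies are given in electronic energy at B3LYP-D3(BJ)/def2-SVP in the gas phase, unless something else is named, and a barrier is counted from the separated molecules.

Start with the shifts. At B3LYP-D3(BJ)/def2-SVP, in electronic energy, the D3(BJ) dispersion term lowers the barrier, counted from the separated molecules, by 5.9 kcal/mol. For the remaining level, going from B3LYP-D3(BJ)/def2-SVP to ωB97M-V/def2-TZVP//B3LYP-D3(BJ)/def2-SVP, in electronic energy in the gas phase, raises the barrier, counted from the separated molecules, by 2.8 kcal/mol.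

Now for the barriers themselves: keeping the structures of the saddle point and of the minima on both sides as B3LYP-D3(BJ)/def2-SVP gave them, the barrier in electronic energy above the separated molecules in the gas phase is 51.3 kcal/mol at B3LYP-D3(BJ)/def2-SVP, 57.2 kcal/mol at B3LYP/def2-SVP and 54.2 kcal/mol at ωB97M-V/def2-TZVP.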